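I start at the reactant end of the path, with the open chain just as drawn. The step, with its labels, is `C[C:4](=[CH2:1])[N-:5][N+:3]#[C:7]c1cccc(C#N)c1>>C[C:4]1=[N:5][N:3]=[C:7](c2cccc(C#N)c2)[CH2:1]1`. As drawn, from left to right, this step is a 1,5-electrocyclisation of an N-vinyl nitrile imine.

I read the chain atom by atom. C1 is a methylene end. It has a double bond to C4. C4 carries the methyl group and a single bond to N5. N5 holds the negative charge. N5 is joined to N3, which holds the positive charge. N3 has a triple bond to C7. C7 carries the benzene ring, and that ring carries the cyano group. So the chain runs C1, C4, N5, N3, C7: five atoms, with C1 and C7 at its two ends.

Now the other side of the arrow. C7 is joined to C1, so a ring closes. The product has a five-membered ring with both nitrogens in it. C7-C1 is the one bond that forms. C4-C1 drops to a single bond. N5-C4 rises to a double bond. C7-N3 is drawn triple on the left and double on the right. The two formal charges are gone on the right. The methyl group stays on C4. The benzene ring stays on C7, outside the new ring, and the cyano group stays on that ring. C1 keeps its two hydrogens on both sides.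

That settles the drawing. Now I need numbers, and I fix their terms. What follows is electronic energy at B3LYP-D3(BJ)/def2-SVP in the gas phase, with each barrier counted from the minimum at the reactant end of the path, wherever nothing else is named. The bond orders are of Wiberg's kind, in the IAO basis.

My eye goes to C7 and C1. Once 1% of the stretch of the path in which the bonds change lies behind, the electronic energy at B3LYP-D3(BJ)/def2-SVP in the gas phase has come to 12.3 kcal/mol above the minimum at the reactant end of the path; C7-C1 measures 2.73 Å (bond order 0.11).

How high is the barrier? The climb comes out as a barrier of 16.9 kcal/mol at B3LYP-D3(BJ)/def2-SVP in the gas phase, in electronic energy, above the minimum at the reactant end of the path. Beside it stands a barrier of 13.1 kcal/mol at ωB97M-V/def2-TZVP//B3LYP-D3(BJ)/def2-SVP in the gas phase, in electronic energy, above the minimum at the reactant end of the path.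

Where does the transition state lie? The transition state comes at 32% of the stretch of the path in which the bonds change.

Is that transition state early or late? Early or late is judged here by the bond order: the forming bond has come 27% of its way at the transition state (early under 40%, late over 60%), which makes it early; the place on the way, in per cent of the stretch, is a second measure.

Where does C7-C1 reach the middle of its change? C7-C1 has made half of its change by 49% of the stretch of the path in which the bonds change.

I return to C7 and C1. Once 51% of the stretch of the path in which the bonds change lies behind, the electronic energy at B3LYP-D3(BJ)/def2-SVP in the gas phase has come to 12.5 kcal/mol above the minimum at the reactant end of the path; C7-C1 measures 2.20 Å (bond order 0.57).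

The path goes on beyond the point at 51% of that stretch: the energy there is still 54.1 kcal/mol above the minimum at the product end of the path. The calculation gives a reaction energy of -41.6 kcal/mol at B3LYP-D3(BJ)/def2-SVP in the gas phase, in electronic energy, between the minima at the two ends of the path. This step's reaction energy is better taken from ωB97M-V/def2-TZVP, which on the same geometries gives -53.4 kcal/mol.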